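For the step `CCC(=O)/[CH:5]=[CH:9]/[CH:8]=[CH:6]\[CH:1]=[C:4]=[O:3]>>CCC(=O)[C@@H:5]1[CH:9]=[CH:8][CH:6]=[CH:1][C:4]1=[O:3]`, which bonds change and how high is the barrier?

The answer starts from the two ends of the open chain in `CCC(=O)/[CH:5]=[CH:9]/[CH:8]=[CH:6]\[CH:1]=[C:4]=[O:3]`. At one end stands a ketene group: C4 carries no hydrogen, holds O3 by a double bond and holds C1 by a second double bond. At the other end stands C5, which carries one hydrogen and the propanoyl group. The atoms of the propanoyl group stay as drawn on both sides of the arrow. Between the ends lie C9, C8, C6 and C1, each with one hydrogen. Along the chain from C5 the drawn bonds alternate: C9-C5 is double, C8-C9 single, C6-C8 double, C1-C6 single and C4-C1 double. As drawn, C9 and C1 stand cis across C6-C8, and the propanoyl group and C8 stand trans across C9-C5.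

The ends are C4 and C5, and six carbons lie on the line from one to the other, counting both. A bond between them therefore closes a six-membered ring, and the product `CCC(=O)[C@@H:5]1[CH:9]=[CH:8][CH:6]=[CH:1][C:4]1=[O:3]` is that ring. In it, C5 is a ring carbon with one hydrogen and the propanoyl group, bonded to C4, a ring carbonyl carbon still drawn with a double bond to O3. The double bonds of the ring stand at C8-C9 and C1-C6. Comparing the two drawings, C4-C5 is the one new bond, no bond breaks, and each of the five bonds of the chain between C4 and C5 swaps its drawn order, double for single or single for double. No hydrogen passes from one carbon to another. At the saddle point between the open chain and the ring, the carbonyl of the propanoyl group stands s-cis to the reacting double bond C9-C5.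

Each number in a solvent rests on single points at the gas-phase geometries, in electronic energy at B3LYP-D3(BJ)/def2-SVP, and is set against the gas phase; the barrier is counted from the minimum at the reactant end of the path; up to 0.5 kcal/mol counts as about the same.

The calculation gives this ring closure a barrier of 5.8 kcal/mol in the gas phase.

With the conductor-like model, acetonitrile raises the barrier by 0.2 kcal/mol; toluene raises it by 0.1 kcal/mol: both count as about the same as in the gas phase.

With SMD, acetonitrile raises the barrier by 0.2 kcal/mol; toluene raises it by 0.1 kcal/mol: both count as about the same as in the gas phase.

Which of the two continuum models is used, the conductor-like one or SMD, moves the barrier by no more than 0.5 kcal/mol for either solvent.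

By charge is meant the IAO charge.

As drawn, the labelled atoms are the chain carbons C5, C9, C8, C6 and C1, the ketene carbon C4 and its oxygen O3; at them C4-C5 forms, C1-C6 rises to a double bond, C8-C9 rises to a double bond, C4-C1 drops to a single bond, C6-C8 drops to a single bond, C9-C5 drops to a single bond, and C4-O3 is drawn double on both sides.

Signs aside, the labelled atoms bear about as much charge at the transition state as at the reactant end of the path.

In every 100 steps computed alike whose labelled atoms bear about as much charge, signs aside, at the transition state, acetonitrile in the conductor-like model lowers the barrier in 51, raises it in 16 and leaves it about the same in 33: this step belongs to the 33 with about the same barrier; in SMD acetonitrile leaves this step's barrier about the same.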